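I start from what the forecaster could see. It had the two drawn molecules, the list of bonds that change, and the question. It had no energy, no length, no bond order.

Here is the step: `N#C[c:6]1[cH:3][cH:5]o[cH:9]1.COC(=O)[CH:7]=[CH2:4]>>COC(=O)[C@H:7]1[C@@H:5]2O[C@@H:9]([C:6](C#N)=[CH:3]2)[CH2:4]1`. To fix the names, partner A is `N#C[c:6]1[cH:3][cH:5]o[cH:9]1`, which bears C3, C5, C6 and C9, and partner B is `[CH2:4]=[CH:7]C(=O)OC`, which bears C4 and C7. The ring of partner A has five atoms, one of them oxygen, and C6 carries the cyano group. In partner B the ester group stands on C7, and C4 is a methylene end. Two new bonds are needed. C5-C7 forms. C9-C4 forms. The product is a bicycle with an oxygen bridge.

Now the forecast. The forecaster reasoned that the cyano group pulls electron density out of the ring and weakens it as a donor. It reasoned that the ester group makes the other partner an acceptor as well. With both partners poor in electrons, the orbital match should be weak. The forecaster thought that the ring would also have to give up its special stabilisation. From all this it expected a high barrier.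

On the lengths, the forecaster argued that C4 is the exposed end with the larger orbital coefficient, so that its bond to C9 should be the shorter of the two. C7 was expected to trail, with a longer distance to C5. The forecaster thought that the cyano group next to C9 would support this unevenness.

On the position, the forecaster reasoned that a high barrier and a moderately stabilised product should put the transition state near the middle of the path.

Now I go through the calculation, one question at a time. I take the geometry of the saddle point, where the reacting atoms form a ring of six atoms, the approach is endo, and the ester carbonyl group is s-cis to the reacting double bond beside it. The optimised structure has a C5-C7 distance of 2.42 Å at the transition state. On this distance, the forecast of 2.50 Å for C5-C7 is 0.08 Å longer than the calculated value and counts as a hit. The other new bond comes next, and I find a C9-C4 distance of 1.91 Å. The forecast of 2.20 Å for C9-C4 is 0.29 Å longer than the calculated value.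

How far have the bonds come? A convention is needed: by bond order is meant the Wiberg bond order in the IAO basis, by charge the IAO charge, at B3LYP-D3(BJ)/def2-SVP. In these terms C5-C7 has made 29% of its change in bond order at the transition state, and C9-C4 has made 57% of its change in bond order. For the pair, the two forming bonds have made 43% of their change in bond order on average. Where this places the saddle point on the path: the blind forecast that the transition state would be central holds: the transition state is central.

What does the charge do meanwhile? In the calculation partner A has given up 0.11 e of charge at the transition state.

Now the energies. One more convention: unless something else is named, an energy here is an electronic energy at ωB97M-V/def2-TZVP on geometries from B3LYP-D3(BJ)/def2-SVP in the gas phase, and a barrier is counted from the separated molecules. I split the climb into its parts: the 20.2 kcal/mol of electronic energy to distort partner A, the 12.2 kcal/mol of electronic energy to distort partner B and the electronic interaction energy of -18.8 kcal/mol between them add up to the barrier of 13.6 kcal/mol in electronic energy above the separated molecules at B3LYP-D3(BJ)/def2-SVP in the gas phase. What does the product end give? The calculation finds a reaction energy of -14.8 kcal/mol in electronic energy between the separate, relaxed molecules of the two sides at ωB97M-V/def2-TZVP//B3LYP-D3(BJ)/def2-SVP in the gas phase. The height of the saddle point is left, and it comes out as a barrier of 18.5 kcal/mol in electronic energy above the separated molecules at ωB97M-V/def2-TZVP//B3LYP-D3(BJ)/def2-SVP in the gas phase. Against that number, the blind forecast of 26.0 kcal/mol for the barrier in electronic energy above the separated molecules at ωB97M-V/def2-TZVP//B3LYP-D3(BJ)/def2-SVP in the gas phase lies 7.5 kcal/mol over the calculated value.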